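`CO[C:2](=O)[C@:4]1(C)[CH:1]=[CH:9][C:3](C2CCC2)=[CH:7]1`

The reactant is a five-membered carbon ring with two ring double bonds. C4 is its quaternary carbon and carries a methyl group and the ester group, whose carbonyl carbon is C2. Next to C4 stands C7, which bears one hydrogen and is double-bonded to C3. The cyclobutyl group sits on C3. On the other side of C4, C1 is double-bonded to C9.

The reaction as drawn is `CO[C:2](=O)[C@:4]1(C)[CH:1]=[CH:9][C:3](C2CCC2)=[CH:7]1>>CO[C:2](=O)[C@@H:7]1[C:4](C)=[CH:1][CH:9]=[C:3]1C1CCC1`. C2-C7 forms and C2-C4 breaks, so the ester group moves from C4 to C7. C4-C1 and C3-C9 each rise to a double bond, while C7-C3 and C9-C1 each drop to a single bond. As drawn, from left to right, this step is a [1,5]-sigmatropic shift of an acyl group around a cyclopentadiene ring.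

What should this look like? From the structures one would expect C2 to be bound to C4 and C7 at once in a bridged arrangement. The forecaster reasoned that the carbonyl carbon could take up electron density from the ring through its empty pi orbital. That should stabilise the bridged arrangement and keep the barrier below what a plain alkyl group would need. The two ends of the path were expected to lie close in energy, and the transition state should then come near the middle. The forecaster argued that C2 would have to keep overlap with both C4 and C7 throughout. The two bonds should therefore change as one coupled motion, and the path should run through a single smooth stage.

Now to the path itself, from the reactant end. Unless something else is named, an energy here is an electronic energy at B3LYP-D3(BJ)/def2-SVP in the gas phase, and a barrier is counted from the minimum at the reactant end of the path. By bond order is meant the Wiberg bond order in the IAO basis, by charge the IAO charge. The atoms to watch are C2, C7 and C4. 3% into the stretch of the path in which the bonds change, the electronic energy at B3LYP-D3(BJ)/def2-SVP in the gas phase stands at 9.7 kcal/mol above the minimum at the reactant end of the path; C2-C7 is 2.21 Å long (bond order 0.07), C2-C4 is 1.57 Å long (0.87).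

Where does the transition state lie? The transition state comes at 49% of the stretch of the path in which the bonds change. The blind forecast that the transition state would be central holds: the two forming and breaking bonds have made 49% of their change in bond order at the transition state, on average: by that measure (under 40% early, over 60% late) it is central; where it lies on the way, in per cent of the stretch, is another measure.

Do the two bonds change together or one after the other? The blind forecast that the two bonds would change together along the path holds: along the path C2-C7 and C2-C4 change together. C2-C7 and C2-C4 are about equally far along at the transition state.

And the shape of the path? The blind forecast that the path would run in one stage holds: along the path the bonds change in one stage.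

What remains is one further point, with the eyes again on C2-C7 and C2-C4. 50% into the stretch of the path in which the bonds change, the electronic energy at B3LYP-D3(BJ)/def2-SVP in the gas phase stands at 27.7 kcal/mol above the minimum at the reactant end of the path; C2-C7 is 1.81 Å long (bond order 0.50), C2-C4 is 1.84 Å long (0.46). At 50% of that stretch the path is not yet at its end: the energy there lies 32.7 kcal/mol above the minimum at the product end of the path. The calculation gives a reaction energy of -5.0 kcal/mol in electronic energy between the minima at the two ends of the path at B3LYP-D3(BJ)/def2-SVP in the gas phase. At this level the two ends lie further apart in energy than the forecaster expected, with the product end the lower.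

How high is the barrier? The computed answer is a barrier in electronic energy above the minimum at the reactant end of the path at ωB97M-V/def2-TZVP//B3LYP-D3(BJ)/def2-SVP in the gas phase that comes to 30.6 kcal/mol. Beside it stands a barrier in electronic energy above the minimum at the reactant end of the path at B3LYP-D3(BJ)/def2-SVP in the gas phase that comes to 27.7 kcal/mol. The blind forecast of 27.0 kcal/mol for the barrier in electronic energy above the minimum at the reactant end of the path at B3LYP-D3(BJ)/def2-SVP in the gas phase was 0.7 kcal/mol too low, which counts as a hit.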